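In `C[c:2]1[n:8][n:1](-c2cccc(-c3ncco3)c2)[c:4](=O)[o:3]1>>C[C:2]#[N+:8][N-:1]c1cccc(-c2ncco2)c1.O=[C:4]=[O:3]`, what has to be broken and what has to be made? C2-O3 and N1-C4 have to break, and no new bond has to be made between atoms that are unbonded in the reactant. Read the drawing atom by atom before trusting any number. The reactant holds a five-membered ring of C2, N8, N1, C4 and O3, with a methyl group on C2, a substituted phenyl ring on N1 and an exocyclic oxygen on C4. Cutting C2-O3 and N1-C4 opens that ring at two places, so C4 departs with O3 and the exocyclic oxygen as carbon dioxide. C4-O3 rises to a double bond. The other fragment keeps C2, N8 and N1 in a chain, drawn with a triple bond between C2 and N8, a positive charge on N8 and a negative charge on N1. The step drawn here, read from left to right, is a loss of carbon dioxide from a 1,3,4-oxadiazol-2(3H)-one to a nitrile imine.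

What has to be known next? Where the structures come from, to begin with. The saddle point and the minima on both sides were optimised at B3LYP-D3(BJ)/def2-SVP, and PBE0-D3(BJ)/def2-TZVP and ωB97X-D/def2-TZVP are single points on those geometries. That leaves two open questions. How high is this saddle point above the reactant? How much does that figure depend on the level at which the energy is taken? Energies are given in electronic energy at B3LYP-D3(BJ)/def2-SVP in the gas phase, unless something else is named, and a barrier is counted from the reactant at its lowest located minimum.

Take the second question ahead of the first, one level at a time. Going from B3LYP-D3(BJ)/def2-SVP to PBE0-D3(BJ)/def2-TZVP//B3LYP-D3(BJ)/def2-SVP, in electronic energy in the gas phase, raises the barrier, counted from the reactant at its lowest located minimum, by 4.8 kcal/mol. What does the remaining level do to this saddle point? Going from B3LYP-D3(BJ)/def2-SVP to ωB97X-D/def2-TZVP//B3LYP-D3(BJ)/def2-SVP, in electronic energy in the gas phase, raises the barrier, counted from the reactant at its lowest located minimum, by 4.9 kcal/mol.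

With the shifts known, the figures themselves can be asked for. On the computed surface, the step meets a 53.5 kcal/mol barrier in electronic energy above the reactant at its lowest located minimum at B3LYP-D3(BJ)/def2-SVP in the gas phase. The next figure to inspect is a 58.3 kcal/mol barrier in electronic energy above the reactant at its lowest located minimum at PBE0-D3(BJ)/def2-TZVP//B3LYP-D3(BJ)/def2-SVP in the gas phase. The remaining figure is a 58.4 kcal/mol barrier in electronic energy above the reactant at its lowest located minimum at ωB97X-D/def2-TZVP//B3LYP-D3(BJ)/def2-SVP in the gas phase.

One question is still open: how do the two sides of the drawn equation stand to each other in energy? The computed figure for the step comes out as a reaction energy in electronic energy between the separate, relaxed molecules of the two sides at B3LYP-D3(BJ)/def2-SVP in the gas phase that comes to 43.9 kcal/mol. Next stands a reaction energy in electronic energy between the separate, relaxed molecules of the two sides at PBE0-D3(BJ)/def2-TZVP//B3LYP-D3(BJ)/def2-SVP in the gas phase that comes to 46.4 kcal/mol. The remaining level brings a reaction energy in electronic energy between the separate, relaxed molecules of the two sides at ωB97X-D/def2-TZVP//B3LYP-D3(BJ)/def2-SVP in the gas phase that comes to 43.8 kcal/mol.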